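At first sight the forecaster judged that neither molecule on the left of this drawing was strongly activated. The step on the page is `C[N:6]=[N+:2]=[N-:1].c1cncc(C[C:5]#[CH:4])c1>>C[n:6]1[n:2][n:1][cH:4][c:5]1Cc1cccnc1`. As drawn, from left to right, this step is a 1,3-dipolar cycloaddition of an azide to an alkyne. Partner A is `C[N:6]=[N+:2]=[N-:1]`, which bears N1, N2 and N6, and partner B is `[CH:4]#[C:5]Cc1cccnc1`, which bears C4 and C5.

Reading the drawing plainly, the methyl group stays on N6 and the pyridine ring hangs on C5 through a methylene group. C4 is the alkyne end that carries the hydrogen. Two bonds form, N6-C5 and N1-C4. The product then carries a new ring of five atoms, with the methyl group and the arm to the pyridine ring on neighbouring ring atoms.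

The forecaster reasoned that the methylene group would insulate the pyridine ring from the alkyne. It reasoned that the ring could then act only through weak induction. In the forecaster's view partner A was unactivated as well. The forecaster expected both partners to need real bending before their orbitals overlapped well: the azide chain would have to bend, and the alkyne would have to push its substituents out of line. That bending should be paid for in the barrier. The forecaster assumed that counting from the complex of the two partners would add to the barrier.

The forecaster reasoned that the substituted end of the azide should engage the more substituted inner carbon, which it took, probably mistakenly, to be the more nucleophilic one; in such an alkyne that is usually the terminal carbon. On that premise the forecaster judged C4 to be the freer but electronically slower partner. N6-C5 should therefore be the shorter of the two forming bonds at the transition state, with N1-C4 the longer one. The forecaster pictured both forming bonds still long and the azide only partly bent, and it concluded that the transition state would be central.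

Now to what the calculation makes of this pair. For what comes next, the level is ωB97M-V/def2-TZVP//B3LYP-D3(BJ)/def2-SVP in the gas phase, the energies are given in electronic energy and a barrier is counted from the complex of the two partners, unless something else is named. The first thing a chemist asks is how hard the step is to climb. Keeping the structures of the saddle point and of the minima on both sides as B3LYP-D3(BJ)/def2-SVP gave them, the barrier in electronic energy above the complex of the two partners in the gas phase is 19.1 kcal/mol at B3LYP-D3(BJ)/def2-SVP, 21.6 kcal/mol at B3LYP-D3(BJ)/def2-TZVP, 24.7 kcal/mol at M06-2X/6-311+G(d,p), 20.4 kcal/mol at PBE0-D3(BJ)/def2-TZVP and 23.8 kcal/mol at ωB97M-V/def2-TZVP. The blind forecast of 26.0 kcal/mol for the barrier in electronic energy above the complex of the two partners at ωB97M-V/def2-TZVP//B3LYP-D3(BJ)/def2-SVP in the gas phase came out 2.2 kcal/mol too high.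

The whole step carries a -71.0 kcal/mol reaction energy between the minima at the two ends of the path, in electronic energy at ωB97M-V/def2-TZVP//B3LYP-D3(BJ)/def2-SVP in the gas phase. Along the path the bonds change in one stage. The saddle point carries a single imaginary frequency of 431i cm-1. N6-C5 makes up 35% of the stretching of the two forming bonds in the imaginary mode, and N1-C4 makes up 65% of the stretching of the two forming bonds in the imaginary mode.

Next come the distances between the atoms that must join. The optimised structure has an N6-C5 distance of 2.23 Å at the transition state. The forecast of 2.15 Å for N6-C5 came out 0.08 Å too short, which counts as a hit. On the other side of the new ring the structure shows an N1-C4 distance of 2.11 Å. The forecast of 2.25 Å for N1-C4 came out 0.14 Å too long, which counts as a hit. Even so, the guess that N6-C5 would be the shorter of the two forming bonds does not hold. For scale, the same two bonds come to an N6-C5 distance of 1.36 Å at the product end of the path and an N1-C4 distance of 1.36 Å.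

How much bonding is there at the saddle point? Charges are IAO charges and bond orders are Wiberg bond orders in the IAO basis, at B3LYP-D3(BJ)/def2-SVP. The two new contacts carry an N6-C5 bond order of 0.26 at the transition state and an N1-C4 bond order of 0.33. The old azide chain and the alkyne keep an N6-N2 bond order of 1.48, an N2-N1 bond order of 2.08 and a C5-C4 bond order of 2.53. N6-C5 stands at 20% of its change in bond order, and N1-C4 stands at 24% of its change in bond order. On average the two forming bonds stand at 22% of their change in bond order. The blind forecast that the transition state would be central does not hold: this is an early transition state.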